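What barrier and what transition state belong to the step `[F:1][C:2][F:7].CC(C)O[C:8]#[C:5]C(F)(F)F>>CC(C)O[C:8]1=[C:5](C(F)(F)F)[C@:2]1([F:1])[F:7]`?

The forecaster could see the structures and the bonds that change, and it could see no number of the calculation. As drawn, from left to right, this step is an addition of a singlet carbene to an alkyne (a cyclopropene forms). Partner A is `[F:1][C:2][F:7]`, which bears F1, C2 and F7, and partner B is `CC(C)O[C:8]#[C:5]C(F)(F)F`, which bears C5 and C8. On the left, C2 bears only F1 and F7 and is bonded to neither alkyne carbon. C8 carries the isopropoxy oxygen, and C5 carries the trifluoromethyl group. C8-C5 is drawn triple on the left and double on the right. Two bonds form, C2-C8 and C2-C5, so a three-membered ring of C2, C5 and C8 closes.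

The forecaster pictured the carbene as an electrophile whose fluorine lone pairs would feed its empty orbital. It reasoned that the carbene would approach through that orbital and would seek the carbon with the most pi density. The forecaster reasoned that the isopropoxy oxygen would pile density onto C5. Next to that oxygen, C8 should be the more positive end. The forecaster expected the trifluoromethyl group on C5 to temper this polarisation (probably a mistake, since an acceptor on that carbon should reinforce it) and expected no reversal of it. C2 should therefore lean toward C5, and C2-C5 should be clearly shorter than C2-C8 at the transition state. The forecaster expected a strongly exothermic step, since two strong sigma bonds would replace one pi bond. That release should push the transition state toward the reactant side, and the forecaster expected an early transition state. For the barrier, the forecaster thought that a stabilised carbene and an alkyne should exact a real cost. It expected the oxygen to lower that cost and the trifluoromethyl group to raise it back somewhat. Counting from a weakly bound complex should add a little.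

Now the saddle point. It has a single imaginary frequency of 390i cm-1, and the path runs in one stage. The optimised structure has C2-C8 measuring 2.01 Å at the transition state. The forecast of 2.55 Å for C2-C8 is 0.54 Å longer than the calculated value. The calculation also places C2-C5 measuring 2.54 Å. The forecast of 2.15 Å for C2-C5 is 0.39 Å shorter than the calculated value. As a yardstick, the ring in the product has C2-C8 measuring 1.46 Å at the product end of the path and C2-C5 measuring 1.46 Å. Of the stretching of the two forming bonds in the imaginary mode, C2-C8 makes up 82%, and of the stretching of the two forming bonds in the imaginary mode, C2-C5 makes up 18%.

How far have the bonds come at this point? The charges are IAO charges and the bond orders are of Wiberg's kind, in the IAO basis, at B3LYP-D3(BJ)/def2-SVP. The saddle point carries a bond order of 0.36 for C2-C8 at the transition state and a bond order of 0.29 for C2-C5. The alkyne bond and the two bonds to fluorine show a bond order of 2.27 for C8-C5, a bond order of 1.09 for F1-C2 and a bond order of 1.08 for C2-F7. C2-C8 has covered 36% of the way to its product bond order, and C2-C5 has covered 28% of the way to its product bond order. On average the two forming bonds stand at 32% of their change in bond order, with a synchronicity of 0.87 at the transition state. The blind forecast that the transition state would be early holds: the transition state is early.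

That leaves the energies. Unless the sentence names something else, read every energy as electronic energy at ωB97M-V/def2-TZVP on geometries from B3LYP-D3(BJ)/def2-SVP in the gas phase and every barrier as measured from the complex of the two partners. Between the frontier orbitals of the two partners, the gap from the HOMO of partner A to the LUMO of partner B at B3LYP-D3(BJ)/def2-SVP, 8.5 eV, is larger than the gap from the HOMO of partner B to the LUMO of partner A at B3LYP-D3(BJ)/def2-SVP, 4.9 eV. The two ends of the path are separated by a reaction energy of -53.5 kcal/mol between the minima at the two ends of the path, in electronic energy at ωB97M-V/def2-TZVP//B3LYP-D3(BJ)/def2-SVP in the gas phase. On the question of the medium, the barrier, counted from the complex of the two partners, moves by 0.8 kcal/mol on the way from the gas phase into the SMD (solvation model based on density) continuum model of toluene, at B3LYP-D3(BJ)/def2-SVP, in electronic energy: the two values count as about the same. The barrier, counted from the complex of the two partners, moves by 0.6 kcal/mol on the way from the gas phase into the SMD (solvation model based on density) continuum model of acetonitrile, at B3LYP-D3(BJ)/def2-SVP, in electronic energy: the two values count as about the same. For the height of the saddle point itself, one set of structures, the saddle point and the minima on both sides as optimised at B3LYP-D3(BJ)/def2-SVP, gives a barrier in electronic energy above the complex of the two partners in the gas phase of 8.1 kcal/mol at B3LYP-D3(BJ)/def2-SVP, 11.9 kcal/mol at M06-2X/6-311+G(d,p), 12.3 kcal/mol at M06-2X/def2-TZVP, 7.4 kcal/mol at PBE0-D3(BJ)/def2-TZVP and 13.3 kcal/mol at ωB97M-V/def2-TZVP. The blind forecast of 10.0 kcal/mol for the barrier in electronic energy above the complex of the two partners at ωB97M-V/def2-TZVP//B3LYP-D3(BJ)/def2-SVP in the gas phase lies 3.3 kcal/mol under the calculated value.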